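Seeing `Cc1ccc([C@H]2C/C(=N\N3C(=O)CNC3=S)C(C)(C)[C@@H](c3ccc(C)cc3)[N@H+:4]2[C@@:3](C)(Oc2ccccc2)[O-:6])cc1.[O:5]=[c:11]1[nH:8]cccc1>>N(=C1/C[C@H](c2ccc(cc2)C)[N:4]([C@:3](Oc2ccccc2)(C)[OH:6])[C@@H](C1(C)C)c1ccc(cc1)C)/N1C(=S)NCC1=O.c1c[n:8][c:11](cc1)[OH:5]`, the forecaster thought of the pyridone as a shuttle between N4 and O6. The drawing shows a proton relay via 2-pyridone which converts a zwitterionic tetrahedral adduct into the neutral one.

Which bonds must change? In the substrate N4 carries H4 and the positive charge, while O6 on C3 carries the negative charge. In the pyridone N8 carries H8, and C11 carries O5. Between the two sides O6-H8 and H4-O5 form, while N4-H4 and N8-H8 break.

How high should the barrier be? The forecaster reasoned that the charge-separated adduct would be very unstable. It reasoned that an alkoxide right beside an ammonium centre should release a great deal of energy once both charges were neutralised. The step should therefore be strongly downhill with a low transition state. The forecaster pictured H8 strongly drawn toward O6 in the reactants. It assumed that only a small electronic barrier would remain and that zero-point loss in the proton modes would reduce it further. The forecaster concluded that the free energy barrier would be very low.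

Which proton should move first? The forecaster judged the alkoxide to be the strongest base present. H8 should therefore leave N8 first, and N8-H8 should be clearly stretched at the saddle point. The forecaster expected the developing pyridonate oxygen O5 to pull on H4. H4 should remain closer to N4, and the forecaster expected H4-O5 to stay long.

How high is the barrier in the calculation? Energies are gas-phase free energy (298 K, 1 atm, low modes after Grimme), counted from the path's first minimum, unless noted; at the reactant end the molecules form one complex. A neural network potential named OrbMol v2 yielded both energies and geometries. The calculation arrives at a 1.9 kcal/mol barrier. The blind forecast of 3.0 kcal/mol for the barrier ended up 1.1 kcal/mol too high. The barrier comes from a single initial conformer.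

What of the two bonds on the substrate side, N4-H4 and O6-H8? The reactant has N4-H4 measuring 1.04 Å at the path's start. The transition state has an N4-H4 length of 1.09 Å in the transition state, beside O6-H8 at 1.15 Å at the saddle point. The product has O6-H8 of length 0.99 Å at the path's product end.

How far have the bonds changed at the transition state? The bond orders are Wiberg values, computed with GFN2-xTB. On the substrate side the optimised structure has an N4-H4 bond order of 0.71 at the saddle point and an O6-H8 bond order of 0.51. Around C3 the same structure has a C3-O6 bond order of 1.15 and an N4-C3 bond order of 0.81. The pyridone ring contributes an O5-C11 bond order of 1.39, and its two proton bonds show an N8-H8 bond order of 0.36 and an H4-O5 bond order of 0.17.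

What are the lengths on the pyridone side? The reactant has N8-H8 at 1.05 Å at the reactant end. The transition state has N8-H8 measuring 1.35 Å in the transition structure. The forecast of 1.30 Å for N8-H8 ended up 0.05 Å too short.

The last bond is the one that forms to O5. The product has H4-O5 at 0.99 Å at the end of the path. The transition state has an H4-O5 distance of 1.53 Å at the transition state. The guess of 1.45 Å for H4-O5 ended up 0.08 Å too short. The potential approximates ωB97M-V with def2-TZVPD. The energy of the saddle point was lowered by three tenths of a kcal/mol, a shift fitted to DFT on related steps.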